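Both reactants are drawn as five-membered tetrazole rings, `C[c:7]1[n:4][n:6][n:5](-c2ccc(-c3cccc(Cl)c3)cc2)[n:9]1` and `CCOc1ccc(-[n:5]2[n:6][n:4][c:7](C)[n:9]2)cc1`, and the ring atoms carry the same labels in each: C7, N4, N6, N5 and N9, in that sequence around the ring. C7 bears a methyl group, N5 bears a para-substituted phenyl ring, and N4, N6 and N9 bear no substituent. In the drawn reaction, `C[c:7]1[n:4][n:6][n:5](-c2ccc(-c3cccc(Cl)c3)cc2)[n:9]1>>C[C:7]#[N+:9][N-:5]c1ccc(-c2cccc(Cl)c2)cc1.[N:4]#[N:6]`, C7-N4 and N5-N6 break, and N4 and N6 leave as dinitrogen. What remains is the open chain of C7, N9 and N5, a nitrile imine with the formal positive charge on N9 and the formal negative charge on N5. The methyl group on C7 and the phenyl ring on N5 are common to the two members. The one change stands at the para position of that phenyl ring: a 3-chlorophenyl group in one member, an ethoxy group in the other. It sits on no reacting atom and next to none, since the ring carbon bonded to N5 lies across the phenyl ring from it.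

The forecaster pictured negative charge developing on N5 at the transition state. The forecaster reasoned that the aryl ring would decide the ordering through its effect on that charge. The forecaster argued that the para oxygen of the ethoxy member would add density at N5 and push the barrier up. The forecaster judged that the biphenyl linkage of the 3-chlorophenyl member would delocalize the charge over two rings, and that the chlorine would make the outer ring a net acceptor. The forecaster concluded that the 3-chlorophenyl member would have the lower barrier. It reasoned that a remote group acting through one aryl ring should give a gap enough to order the two members and no more.

Barriers are counted from the minimum at the reactant end of the path; unless something else is named they are given in electronic energy, in the gas phase, at ωB97M-V/def2-TZVP//B3LYP-D3(BJ)/def2-SVP. On the ordering of the pair: the blind forecast that the 3-chlorophenyl member would have the lower barrier holds: the barrier in electronic energy above the minimum at the reactant end of the path at ωB97M-V/def2-TZVP//B3LYP-D3(BJ)/def2-SVP in the gas phase for the ethoxy member, 47.9 kcal/mol, is higher than that for the 3-chlorophenyl member, 46.5 kcal/mol. The blind forecast of 1.5 kcal/mol for the gap by which the 3-chlorophenyl member would lie below the other, both barriers taken in electronic energy above the minimum at the reactant end of the path at ωB97M-V/def2-TZVP//B3LYP-D3(BJ)/def2-SVP in the gas phase, came out 0.1 kcal/mol too large, which counts as a hit. Across the pair, the barrier in electronic energy above the minimum at the reactant end of the path at ωB97M-V/def2-TZVP//B3LYP-D3(BJ)/def2-SVP in the gas phase of the ethoxy member lies 1.4 kcal/mol above that of the 3-chlorophenyl member.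

Next come the transition states of the two members. The changed group hangs on the ring attached to N5. The bond to ask about is N5-N6, then C7-N4, the other bond that breaks. Bond orders are Wiberg bond orders in the IAO basis, at B3LYP-D3(BJ)/def2-SVP. The two members are about the same in the mean share of their change in bond order that the two breaking bonds have made, the share of its change in bond order that C7-N4 has made, the share of its change in bond order that N5-N6 has made and the synchronicity, all at the transition state. As for the position of the saddle point along the path, the transition state is late in both members. Where the step ends, with the nitrile imine and dinitrogen formed, the reaction energy in electronic energy between the minima at the two ends of the path at ωB97M-V/def2-TZVP//B3LYP-D3(BJ)/def2-SVP in the gas phase for the 3-chlorophenyl member, 19.9 kcal/mol, is lower than that for the ethoxy member, 22.5 kcal/mol.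

For comparison, the 3-chlorophenyl member has a barrier for the 3-chlorophenyl member of 38.7 kcal/mol in electronic energy above the minimum at the reactant end of the path at B3LYP-D3(BJ)/def2-SVP in the gas phase. The ethoxy member has a barrier for the ethoxy member of 40.1 kcal/mol in electronic energy above the minimum at the reactant end of the path at B3LYP-D3(BJ)/def2-SVP in the gas phase.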